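Student: How high is the barrier for turning this nitrile into its isonitrile, and what does the saddle point look like?

A good way to answer is to set a forecast made from the drawings alone beside the calculation. What the forecaster could see were the two structures, `N/N=C(\O)[CH2:5][C:9]#[N:6]` and `N/N=C(\O)[CH2:5][N+:6]#[C-:9]`, and the list of bonds that change. What it could not see was any number of the calculation.

Read the structures yourself before we go on. In the reactant the methylene carbon C5 is bonded to the cyano carbon C9, and C9 is triply bonded to N6. In the product C5 is bonded to N6 instead, and C9 is the terminal atom with a formal negative charge beside a formally positive N6. The bond C5-N6 forms. The bond C5-C9 breaks. The three reacting atoms make a three-membered ring at the transition state.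

Now the reasoning of the forecast. The forecaster pictured the cyano unit bridged by the migrating carbon, and it reasoned that this unit would carry the electrons while C5 took on cationic character. It thought that such a separation of charge in a small ring should make the shift costly. The forecaster argued that the neighbouring carbon-nitrogen double bond could spread the positive charge at C5, so it expected a barrier below that of a plain alkyl group. On the position, the forecaster reasoned that the product should be the less stable side, which would push the transition state toward the product. It judged that the bridged arrangement would look symmetric, so it guessed a central transition state. For the geometry, the forecaster expected the breaking bond to be stretched, and it expected the forming bond to be slightly longer. It reasoned that the cyano unit would have to turn under C5, so the nitrogen should be reached a little later than the carbon is released.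

Then the calculation, geometry to begin with. The saddle point shows 1.85 Å for C5-N6 and 1.83 Å for C5-C9 at the transition state. A word on terms: by bond order is meant the Wiberg bond order in the IAO basis, by charge the IAO charge, at B3LYP-D3(BJ)/def2-SVP on the data set's geometries. The calculation gives C5-N6 with a bond order of 0.46 at the transition state and C5-C9 with a bond order of 0.52. On the share of each bond's change: C5-N6 stands at 45% of its change in bond order, and C5-C9 stands at 52% of its change in bond order. For the pair: on average the two forming and breaking bonds stand at 49% of their change in bond order. The calculation also gives a charge of -0.15 e on C5, a charge of -0.06 e on C9 and a charge of -0.20 e on N6.

For the energies a convention is needed: energies are given in electronic energy at B3LYP-D3/TZVP in the gas phase, unless something else is named, and a barrier is counted from the reactant as the data set optimised it on its own. The energies are the RGD1 data set's own, at B3LYP-D3/TZVP; the set assigned the saddle point to this reaction with a trained classifier and reports no path followed from it at a DFT level; bond orders and charges are ours, at B3LYP-D3(BJ)/def2-SVP on the data set's geometries. The calculation gives a 61.7 kcal/mol barrier in electronic energy at B3LYP-D3/TZVP in the gas phase (above the reactant as the data set optimised it on its own). Between the two sides it gives a reaction energy of 21.6 kcal/mol in electronic energy at B3LYP-D3/TZVP in the gas phase (between the molecules of the two sides, each as the data set optimised it on its own). For the way back it gives a reverse barrier in electronic energy at B3LYP-D3/TZVP in the gas phase (above the product as the data set optimised it on its own) that comes to 40.1 kcal/mol.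

Now item by item. On the barrier: the blind forecast of 55.0 kcal/mol for the barrier in electronic energy at B3LYP-D3/TZVP in the gas phase (above the reactant as the data set optimised it on its own) came out 6.7 kcal/mol too low. On the position of the transition state: the blind forecast that the transition state would be central holds: this is a central transition state. On the forming bond: the blind forecast of 1.92 Å for C5-N6 at the transition state came out 0.07 Å too long, which counts as a hit. On the breaking bond: the forecast of 1.85 Å for C5-C9 came out 0.02 Å too long, which counts as a hit.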